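Notes for later, reading the groups on the reacting atoms straight off the drawing: `Clc1ccc([C:6]#[N+:1][S-:7])cc1.CO[C:8]#[CH:2]>>CO[c:8]1[s:7][n:1][c:6](-c2ccc(Cl)cc2)[cH:2]1`. As drawn, from left to right, this step is a 1,3-dipolar cycloaddition of a nitrile sulfide to an alkyne.

Take the nitrile sulfide `[S-:7][N+:1]#[C:6]c1ccc(Cl)cc1` from its ring end. C6 bears a benzene ring with a chlorine para to it, and C6-N1 is drawn as a triple bond. N1 stands in the middle of the three-atom chain of C6, N1 and S7, with a formal plus charge and no substituent. S7 is the end of that chain, with a formal minus charge and nothing else attached. The alkyne `[CH:2]#[C:8]OC` is terminal. C8 bears a methoxy group through its oxygen, C2 bears one hydrogen, and C2-C8 is the triple bond between them. The two alkyne carbons differ as drawn: one has oxygen on it, the other hydrogen.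

Now the changes. Two bonds form, each joining an end of the chain to an end of the alkyne. C6-C2 forms between the carbon with the chlorophenyl group and the carbon with the hydrogen. S7-C8 forms between the terminal sulfur and the carbon with the methoxy group. No bond breaks. C6-N1 drops to a double bond, and C2-C8 drops to a double bond. The sulfur-nitrogen bond stays in place.

What is new in `CO[c:8]1[cH:2][c:6](-c2ccc(Cl)cc2)[n:1][s:7]1` is a five-membered ring of S7, N1, C6, C2 and C8, with no formal charges left. In that ring C6 bears the chlorophenyl group, C2 its hydrogen and C8 the methoxy group, while S7 is now bonded to carbon as well as nitrogen.

Counted from the separated molecules; in this class two molecules meet at the saddle point; all at B3LYP-D3(BJ)/def2-SVP, geometries and harmonic frequencies too, as ideal gases at 298.15 K and 1 atm each. The Gibbs free energy of activation is the electronic barrier plus the changes in zero-point energy and thermal enthalpy, plus the entropy term, which is minus the temperature times the change in entropy. A correction of +11.6 kcal/mol leads from 7.8 kcal/mol in electronic energy to 19.4 kcal/mol in free energy. By itself the entropy term is +11.5 kcal/mol: two molecules that moved freely are one unit at the saddle point, and that motion is now vibration. Four in five of 337 counted reactions of the class show a correction from +10.6 kcal/mol to +13.8 kcal/mol, median +12.0 kcal/mol; here it lies inside that range. Among these reactions a correction of +12.0 kcal/mol brought the electronic barrier to the one in free energy, within a margin of 1.8 kcal/mol, in at least four cases in five. 7.8 kcal/mol plus 12.0 kcal/mol makes 19.8 kcal/mol; computed: 19.4 kcal/mol; the gap, 0.4 kcal/mol, lies inside the margin.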